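What does the step `CCOc1cccc([C:7]#[N+:5][S-:9])c1.[CH:4]#[CH:1]>>CCOc1cccc(-[c:7]2[n:5][s:9][cH:1][cH:4]2)c1` do to its reacting atoms, and how high is its barrier?

On the left, C7 bears an aryl ring, and that ring carries an ethoxy group: one ring carbon lies between the carbon bearing the ethoxy group and the carbon bearing C7. C7 is joined by a triple bond to N5, which bears a formal positive charge. N5 is joined to S9, which bears a formal negative charge and ends the chain. Neither N5 nor S9 carries any other group. The partner is acetylene, whose C4 and C1 are joined by a triple bond and bear one hydrogen each. No substituent stands on either carbon, and the two are alike as drawn, so one product results whichever of them meets C7.

The nitrile sulfide is a chain of three heavy atoms with C7 and S9 at its ends, and acetylene offers C4 and C1. The product shows what has to happen. C7-C4 forms and S9-C1 forms, so two new bonds close a ring. That ring has five atoms, in the order C7, N5, S9, C1, C4. N5 keeps its place between C7 and S9. Every atom of the two reactants stands in the product, and no bond breaks as drawn. The aryl ring stays on C7, and C4 and C1 each keep their hydrogen. The formal charges on N5 and S9 are gone in the product, an isothiazole with the aryl group on the ring carbon next to N5. What remains is the height of the barrier for this step.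

Energies are electronic, at B3LYP-D3(BJ)/def2-SVP; the barrier is counted from the complex of the two partners; each number in a solvent rests on single points at the gas-phase geometries and is set against the gas phase; 0.5 kcal/mol or less counts as about the same. The calculation gives the step a barrier of 12.5 kcal/mol in the gas phase. In acetonitrile the conductor-like model raises the barrier by 0.6 kcal/mol and SMD raises it by 0.2 kcal/mol: the second counts as about the same as in the gas phase. In toluene the conductor-like model raises the barrier by 0.2 kcal/mol and SMD raises it by 0.3 kcal/mol: both count as about the same as in the gas phase. Acetonitrile and toluene leave the barrier about where the other does, 0.4 kcal/mol apart, both in the conductor-like model. By charge is meant the IAO charge. The labelled atoms are C7, N5 and S9 of the nitrile sulfide and C4 and C1 of acetylene; at them C7-C4 and S9-C1 form, while C7-N5 and C4-C1, drawn triple in the reactants, are ring bonds in the product. The labelled atoms bear about as much charge, whatever its sign, at the transition state as at the reactant end of the path. In every 100 steps computed alike whose labelled atoms bear about as much charge, signs aside, at the transition state, acetonitrile in the conductor-like model lowers the barrier in 47, raises it in 18 and leaves it about the same in 35: this step belongs to the 18 with the higher barrier; in SMD acetonitrile leaves this step's barrier about the same.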